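The quinazoline core, the naphthalene unit and all side chains stay in place on both sides of this step: `c1([cH:1][c:2]([c:8]2[cH:9]cccc2c1)-[c:6]1[c:4](cc2c(N3CCN(CC3)C(C=C)=O)nc(NCCC(=O)N(C)C)nc2[c:10]1[F:7])[Cl:5])O`. The pyrimidine ring of the core carries a piperazine capped by an acryloyl group, along with an amino chain ending in a dimethylamide. The benzene ring of the core carries the naphthalene unit, which bears a hydroxyl group on the ring carbon beside C1. The single bond C6-C2 joins these aryl units and is the moving part. No bond forms or breaks: this is a biaryl-type turn through the plane. Around C6-C2, C4 bears a chlorine, C10 bears a fluorine, C1 bears a hydrogen and C8 belongs to a fused ring. H9 sits on the carbon bonded to C8, in the outer ring of the naphthalene unit.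

The drawing leaves several questions open. How far from the plane do the rings stand at each point? How tight do the contacts become on each edge? Does the joining bond stretch, and does the angle beside it open? What does the passage cost, and do the ends lie level?

Structures and energies are those of a neural network potential, OrbMol v2. Going through the plane brings C10 past C1 and C4 past C8. A second flat form, C10 beside C8, was left out. The twist of one ring against the other reads 22° at the saddle, against about 80° in the first minimum and about 75° in the second minimum. The dihedral angle C10-C6-C2-C8 is 158° at the transition state. The potential imitates ωB97M-V with def2-TZVPD. At the transition state, where C10 meets C1, F7···H1 is down to 2.05 Å. Where C4 passes C8, Cl5···H9 closes to 2.27 Å in the transition structure. At the saddle point C6-C2 comes to 1.52 Å; it is 1.49 Å in the first minimum and 1.49 Å in the second minimum. At the saddle point the angle C4-C6-C2 comes to 131°; it is 122° in the first minimum and 122° in the second minimum.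

The energies come last. Counting starts at the starting minimum, with gas-phase electronic energy. The passage through the plane carries a barrier of 35.7 kcal/mol. A single starting conformer underlies the barrier. End minus start comes to 0.2 kcal/mol, and the two count as level.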